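A careful reader starts from the frontier orbitals of the two molecules, and that asks for the molecules themselves: `O=C(C(F)(F)F)[C:6](C(=O)C(F)(F)F)=[S+:2][O-:1].FC(F)(F)[C:7]#[CH:8]>>O=C(C(F)(F)F)[C:6]1(C(=O)C(F)(F)F)[S:2][O:1][C:7](C(F)(F)F)=[CH:8]1`. As drawn, from left to right, this step is a 1,3-dipolar cycloaddition of a sulfine (a thiocarbonyl oxide) to an alkyne. Here partner A is `O=C([C:6](=[S+:2][O-:1])C(=O)C(F)(F)F)C(F)(F)F`, which bears O1, S2 and C6, and partner B is `[CH:8]#[C:7]C(F)(F)F`, which bears C7 and C8. For partner A the calculation places the HOMO of partner A at -8.6 eV at B3LYP-D3(BJ)/def2-SVP and the LUMO of partner A at -4.7 eV at B3LYP-D3(BJ)/def2-SVP. Partner B has the HOMO of partner B at -8.9 eV at B3LYP-D3(BJ)/def2-SVP and the LUMO of partner B at -0.3 eV at B3LYP-D3(BJ)/def2-SVP. Which pairing of a filled orbital with an empty one has the narrower gap? On these orbitals, the gap from the HOMO of partner B to the LUMO of partner A at B3LYP-D3(BJ)/def2-SVP, 4.2 eV, is smaller than the gap from the HOMO of partner A to the LUMO of partner B at B3LYP-D3(BJ)/def2-SVP, 8.2 eV.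

Orbital energies alone move no electrons, so the structures have to be read next. The drawing asks for two new bonds, C6-C8 and O1-C7. In partner A, S2 is bonded to C6 and O1, and C6 bears two trifluoroacetyl groups. In partner B, C7 bears the trifluoromethyl group and C8 bears a hydrogen. C6-S2 drops to a single bond, C7-C8 drops from a triple to a double bond, and the product holds a five-membered ring of C6, S2, O1, C7 and C8. Three things remain open: which way charge actually moves, how far the new bonds have come at the saddle point, and what the whole step costs.

By bond order is meant the Wiberg bond order in the IAO basis, by charge the IAO charge, at B3LYP-D3(BJ)/def2-SVP. Which partner gives up electrons on the way to the saddle point? Partner B has given up 0.09 e of charge at the transition state, and partner A has taken up 0.09 e of charge at the transition state. How long are the new bonds there, where the reacting atoms form a ring of five atoms? The optimised structure has 2.33 Å for C6-C8 and 1.98 Å for O1-C7 at the transition state. For comparison, the product end has a C6-C8 distance of 1.51 Å at the product end of the path and an O1-C7 distance of 1.35 Å. Distances say nothing directly about bonding, so how far has each bond come? C6-C8 has made 28% of its change in bond order at the transition state, and O1-C7 has made 33% of its change in bond order. Put side by side, at the transition state, O1-C7 and C6-C8 are about equally far along. Where, then, does this saddle point lie between the two ends? The transition state is early, and the path has a single stage.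

Only now can the height of the climb be asked about. Unless something else is named, barriers are counted from the complex of the two partners and given in free energy (harmonic, 1 atm), in the gas phase, at ωB97M-V/def2-TZVP//B3LYP-D3(BJ)/def2-SVP. The calculation gives a barrier of 30.1 kcal/mol in free energy (harmonic, 1 atm) above the complex of the two partners at ωB97M-V/def2-TZVP//B3LYP-D3(BJ)/def2-SVP in the gas phase. What does it cost to bend each partner into shape? The electronic distortion energy of partner A at B3LYP-D3(BJ)/def2-SVP in the gas phase, 13.1 kcal/mol, is larger than that of partner B, 9.8 kcal/mol. Once bent, the two partners meet with an electronic interaction energy of -12.5 kcal/mol between the two distorted partners at the transition state at B3LYP-D3(BJ)/def2-SVP in the gas phase. Where does the step end? It ends with a reaction energy of -47.6 kcal/mol in free energy (harmonic, 1 atm) between the minima at the two ends of the path at ωB97M-V/def2-TZVP//B3LYP-D3(BJ)/def2-SVP in the gas phase.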